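I start from the drawing: `C/[CH:4]=[CH:1]/[CH:9]=[CH2:6].C1CC([CH:7]=[O:5])C1>>C[C@@H:4]1[CH:1]=[CH:9][CH2:6][C@H:7](C2CCC2)[O:5]1`. A methyl group sits on C4. C6 is a methylene end. A cyclobutyl group sits on C7, the aldehyde carbon, and O5 is the oxygen on that carbon. C1 and C9 stand between the two ends of the chain.

As drawn, from left to right, this step is a hetero-Diels-Alder reaction of a diene with a heterodienophile.

Now the bonds. Two bonds form, C6-C7 and C4-O5. I check the rest of the change against the product, `C[C@@H:4]1[CH:1]=[CH:9][CH2:6][C@H:7](C2CCC2)[O:5]1`. C7-O5 drops to a single bond. C1-C4 drops to a single bond. C6-C9 drops to a single bond. C9-C1 rises to a double bond. C4, C1, C9, C6, C7 and O5 now make up a six-membered ring, with the methyl group still on C4 and the cyclobutyl group still on C7.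

I turn to the saddle point. The calculation finds an endo transition state, with cyclobutyl as the reference group, and the reacting atoms form a ring of six atoms there. The saddle point and the minima on both sides were optimised at B3LYP-D3(BJ)/def2-SVP. Every other level is a single point on those geometries.

So I have three questions. How high is the barrier at the level of the geometries? What does the reaction energy come to? What do the other levels give for each?

Here the level is B3LYP-D3(BJ)/def2-SVP in the gas phase, energies are told in electronic energy and a barrier is measured from the separated molecules, save where something else is named.

I take the geometries' own level as my starting line. The step has a barrier of 17.4 kcal/mol in electronic energy above the separated molecules at B3LYP-D3(BJ)/def2-SVP in the gas phase. Between its two sides, the calculation gives a reaction energy of -28.4 kcal/mol in electronic energy between the separate, relaxed molecules of the two sides at B3LYP-D3(BJ)/def2-SVP in the gas phase.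

Next I keep those geometries and take the other B3LYP level, B3LYP/6-31G(d). This single point yields a barrier of 25.6 kcal/mol in electronic energy above the separated molecules at B3LYP/6-31G(d)//B3LYP-D3(BJ)/def2-SVP in the gas phase. I write down the shift at once: going from B3LYP-D3(BJ)/def2-SVP to B3LYP/6-31G(d)//B3LYP-D3(BJ)/def2-SVP, in electronic energy in the gas phase, raises the barrier, counted from the separated molecules, by 8.2 kcal/mol. For the two sides, I note a reaction energy of -20.4 kcal/mol in electronic energy between the separate, relaxed molecules of the two sides at B3LYP/6-31G(d)//B3LYP-D3(BJ)/def2-SVP in the gas phase.

One functional remains, so I move on to M06-2X/6-311+G(d,p). Here the step has a barrier of 21.2 kcal/mol in electronic energy above the separated molecules at M06-2X/6-311+G(d,p)//B3LYP-D3(BJ)/def2-SVP in the gas phase. Again I write down the shift: going from B3LYP-D3(BJ)/def2-SVP to M06-2X/6-311+G(d,p)//B3LYP-D3(BJ)/def2-SVP, in electronic energy in the gas phase, raises the barrier, counted from the separated molecules, by 3.8 kcal/mol. The last number on my list is a reaction energy of -29.8 kcal/mol in electronic energy between the separate, relaxed molecules of the two sides at M06-2X/6-311+G(d,p)//B3LYP-D3(BJ)/def2-SVP in the gas phase.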